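`C[C:4](=[CH2:2])[N-:1][N+:3]#[C:6]c1ccc([N+](=O)[O-])cc1`

C6-C2 is the one new bond to make in `C[C:4](=[CH2:2])[N-:1][N+:3]#[C:6]c1ccc([N+](=O)[O-])cc1>>C[C:4]1=[N:1][N:3]=[C:6](c2ccc([N+](=O)[O-])cc2)[CH2:2]1`, and nothing is drawn as breaking outright. The rest is a reshuffling of bonds already there. N1-C4 rises to a double bond. C4-C2 drops to a single bond. C6-N3 is drawn triple on the left and double on the right. On the left, N1 carries the negative charge and N3 the positive one; on the right both charges are gone. The methylene end C2 ends up joined to C6, the carbon holding the nitrophenyl group, and C4 keeps its methyl group. The product `CC1=NN=C(c2ccc([N+](=O)[O-])cc2)C1` carries a ring of five atoms.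

As drawn, from left to right, this step is a 1,5-electrocyclisation of an N-vinyl nitrile imine.

Anyone planning around this step wants one number for the climb, and that opens some questions. How high is it? How far does the figure move when the same structures are scored by another method? How far does it move when a solvent surrounds the molecule?

To start with a common footing: barriers are counted from the reactant at its lowest located minimum; unless something else is named they are given in electronic energy, in the gas phase, at ωB97M-V/def2-TZVP//B3LYP-D3(BJ)/def2-SVP. For this step the calculation finds a barrier of 13.8 kcal/mol in electronic energy above the reactant at its lowest located minimum at ωB97M-V/def2-TZVP//B3LYP-D3(BJ)/def2-SVP in the gas phase.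

Now the same structures go through the other methods. Level after level on the same structures (the saddle point and the minima on both sides, from B3LYP-D3(BJ)/def2-SVP), the barrier in electronic energy above the reactant at its lowest located minimum in the gas phase reads 18.0 kcal/mol at B3LYP-D3(BJ)/def2-SVP, 17.0 kcal/mol at B3LYP-D3(BJ)/def2-TZVP, 17.2 kcal/mol at M06-2X/6-31G(d), 15.4 kcal/mol at ωB97X-D/6-311+G(d,p) and 13.8 kcal/mol at ωB97M-V/def2-TZVP. Each figure can then be set against the one from the method that made the geometry. Keeping the same method family, from B3LYP-D3(BJ)/def2-SVP to B3LYP-D3(BJ)/def2-TZVP//B3LYP-D3(BJ)/def2-SVP the barrier, counted from the reactant at its lowest located minimum, moves by 1.0 kcal/mol, which counts as about the same; both barriers are in electronic energy in the gas phase. The next comparison runs the same way: from B3LYP-D3(BJ)/def2-SVP to M06-2X/6-31G(d)//B3LYP-D3(BJ)/def2-SVP the barrier, counted from the reactant at its lowest located minimum, moves by 0.8 kcal/mol, which counts as about the same; both barriers are in electronic energy in the gas phase. In the third comparison, from B3LYP-D3(BJ)/def2-SVP to ωB97X-D/6-311+G(d,p)//B3LYP-D3(BJ)/def2-SVP the barrier, counted from the reactant at its lowest located minimum, falls by 2.6 kcal/mol; both barriers are in electronic energy in the gas phase.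

Last comes the surrounding medium, with two solvents and two continuum treatments of each. The barrier, counted from the reactant at its lowest located minimum, moves by 0.3 kcal/mol, which counts as about the same, on the way from the gas phase into a conductor-like polarizable continuum model of acetonitrile, at B3LYP-D3(BJ)/def2-SVP, in electronic energy. The second treatment of that solvent comes next: the barrier, counted from the reactant at its lowest located minimum, moves by 0.2 kcal/mol, which counts as about the same, on the way from the gas phase into the SMD (solvation model based on density) continuum model of acetonitrile, at B3LYP-D3(BJ)/def2-SVP, in electronic energy. Turning to the other solvent, the barrier, counted from the reactant at its lowest located minimum, moves by 0.2 kcal/mol, which counts as about the same, on the way from the gas phase into a conductor-like polarizable continuum model of toluene, at B3LYP-D3(BJ)/def2-SVP, in electronic energy. Its second treatment closes the series: the barrier, counted from the reactant at its lowest located minimum, moves by 0.3 kcal/mol, which counts as about the same, on the way from the gas phase into the SMD (solvation model based on density) continuum model of toluene, at B3LYP-D3(BJ)/def2-SVP, in electronic energy.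

Where does the step lead? It has a reaction energy in electronic energy between the minima at the two ends of the path at B3LYP-D3(BJ)/def2-SVP in the gas phase that comes to -40.2 kcal/mol. It also has a reaction energy in electronic energy between the minima at the two ends of the path at ωB97M-V/def2-TZVP//B3LYP-D3(BJ)/def2-SVP in the gas phase that comes to -52.7 kcal/mol.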